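`C([C@]1(Cc2cc(F)c([c:6]c2)OC[CH:9]=[CH2:7])c2ccc(cc2CC1)O)#N`

How close does the radical carbon C6 have to come to C7 at the saddle point, and what does that closure cost? You have the step as drawn here: `C([C@]1(Cc2cc(F)c([c:6]c2)OC[CH:9]=[CH2:7])c2ccc(cc2CC1)O)#N>>[C@@]1(Cc2cc(F)c3OC[CH:9][CH2:7][c:6]3c2)(C#N)CCc2c1ccc(O)c2`. In kind, the step is a six-membered ring closure by an aryl radical onto an allyl group.

Read the structures with me. Where is the radical? It is on C6, a carbon of the aryl ring. The oxygen-bearing ring carbon has C6 on one side and the fluorine-bearing carbon on the other. What does that oxygen carry? It carries the allyl group, a methylene joined to C9, with C9 doubly bonded to the terminal carbon C7.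

Now, what has to change? C7-C6 forms. C7-C9 drops to a single bond. In the product, C9 carries the radical, C7 is a methylene group, and both are members of the new ring. And the cyano and hydroxyl groups? No bond at either of them changes as drawn.

That leaves you two questions about the transition state. How long is the forming bond there, and has the double bond stretched? The saddle point shows C7-C6 at 2.33 Å at the saddle, with C7-C9 at 1.34 Å in the transition state. Set beside that C7-C9 measuring 1.32 Å at the path's start. For the finished bonds, take C7-C6 measuring 1.51 Å at the end of the path, beside C7-C9 measuring 1.48 Å at the product end of the path.

Now for the energy: barriers start from the starting minimum, as gas-phase electronic energy. A neural network potential named OrbMol v2 gave both geometries and energies. How high is the step? The calculation gives the closure a 7.4 kcal/mol barrier. And where does the step finish? Here you find a reaction energy of -39.3 kcal/mol, between the path's two minima. The path started from a single initial conformer. The potential imitates ωB97M-V with def2-TZVPD.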